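`[NH:5]=[NH:2].Clc1ccc(C[C:9]#[CH:8])cc1`

H5-C8 and H2-C9 form, and H5-N5 and N2-H2 break, so H5 passes from N5 to C8 and H2 passes from N2 to C9. The whole step as drawn, with the reacting atoms labelled: `[NH:5]=[NH:2].Clc1ccc(C[C:9]#[CH:8])cc1>>Clc1ccc(C[CH:9]=[CH2:8])cc1.[N:5]#[N:2]`.

The molecule that hands over its hydrogens is diimide, `[NH:5]=[NH:2]`. It has two nitrogens joined by a double bond and one hydrogen on each, H5 on N5 and H2 on N2, and it carries no other group.

The other reactant is `[CH:8]#[C:9]Cc1ccc(Cl)cc1`. Its carbon-carbon triple bond stands at the end of the chain. C8 is the terminal carbon and carries one hydrogen of its own. C9 is the internal carbon, and its substituent is a benzylic methylene group. That methylene group joins a six-membered benzene ring, and a chlorine stands on the ring para to the methylene group. So the group next to the reacting carbons is the methylene, with the ring one carbon out from C9.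

C8-C9 drops to a double bond, and N5-N2 rises to a triple bond. The organic product is `[CH2:8]=[CH:9]Cc1ccc(Cl)cc1`, a terminal alkene. C8 is now a methylene end, holding the former H5 beside the hydrogen it started with. C9 now holds the former H2 and keeps the benzylic methylene group. The ring comes through as drawn, with the chlorine still para to the methylene group, and the benzylic carbon keeps both of its hydrogens. The second product is `[N:5]#[N:2]`, the nitrogen molecule, built from N5 and N2 with no hydrogen left on either atom.

This reaction's class has a card, which rests on 43 reactions of our own computing; each is, as drawn, a diimide reduction of an alkyne, and has a path that joins its two ends; all of them pair diimide in its cis form with ethyne or another terminal alkyne. At ωB97M-V/def2-TZVP//B3LYP-D3(BJ)/def2-SVP in the gas phase, all energies are electronic; a barrier counts from the separated molecules. On the card the middle eight tenths of the barriers run from 2.1 kcal/mol to 3.9 kcal/mol, around a median of 3.4 kcal/mol. How far such an estimate carries, the members show: left out in turn and given the median of the others, they are missed by 0.6 kcal/mol on the mean; for 95% of them the estimate lies within two kcal/mol. Left out in its turn, this reaction is given 3.4 kcal/mol. Calculated, the barrier is 3.6 kcal/mol. That lies inside the span of the card's middle eight tenths. The estimate came out 0.2 kcal/mol too low, a miss smaller than the card's mean error of 0.6 kcal/mol. At the saddle point, H5-C8 measures 1.67 Å to 1.75 Å in eight of ten of the card's reactions, 1.72 Å by the card's estimate and 1.72 Å in the calculation; H2-C9 measures 1.72 Å to 1.78 Å in eight of ten of the card's reactions, 1.75 Å by the card's estimate and 1.74 Å in the calculation; H5-N5 measures 1.11 Å to 1.13 Å in eight of ten of the card's reactions, 1.11 Å by the card's estimate and 1.12 Å in the calculation; N2-H2 measures 1.10 Å to 1.11 Å in eight of ten of the card's reactions, 1.11 Å by the card's estimate and 1.11 Å in the calculation. Judged by how far the bond changes have come, the transition state is early.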